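`O=c1o[cH:2][cH:7][cH:3][c:4]1F.CC(C)(C)[C:6]#[CH:9]>>CC(C)(C)[C:6]1=[CH:9][C@@H:2]2OC(=O)[C@@:4]1(F)[CH:3]=[CH:7]2`

`O=c1o[cH:2][cH:7][cH:3][c:4]1F.FC(F)(F)c1ccc([C:6]#[CH:9])cc1>>O=C1O[C@@H:2]2[CH:7]=[CH:3][C@@:4]1(F)[C:6](c1ccc(C(F)(F)F)cc1)=[CH:9]2`

Read from left to right, both reactions drawn here are of one class: each is a Diels-Alder reaction of a 2-pyrone with an alkyne.

The diene is the same in the tert-butyl member and the 4-(trifluoromethyl)phenyl member: a six-membered ring of five carbons and one oxygen. The ring oxygen is bonded to the carbonyl carbon and to C2. The carbonyl carbon is bonded to C4, which bears a fluorine, and C2, C7 and C3 each carry one hydrogen. The partner in each case is a terminal alkyne, with a hydrogen on C9 and the varied group on C6.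

Two bonds form, C4-C6 and C2-C9, and no bond breaks as drawn. In the alternating drawing of the pyrone, C7-C2 and C4-C3 are double bonds; each drops to a single bond, while C3-C7 rises to a double bond. C6-C9 drops from a triple bond to a double bond.

The one group that is changed stands on C6, directly on an atom that gains a bond. It is a tert-butyl group in the tert-butyl member. In the 4-(trifluoromethyl)phenyl member it is a benzene ring bonded to C6, with the trifluoromethyl group para to that bond.

Each product is a bridged bicyclic lactone. Its bridgeheads, C2 and C4, are linked by three two-atom bridges: the ring oxygen with the carbonyl carbon, C7 with C3, and C9 with C6.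

Electronic energy and the level B3LYP-D3(BJ)/def2-SVP apply to every barrier here; one set of geometries, from the gas phase, serves both media; the two barriers have the same kind of zero: the separated molecules; gaps of 1.0 kcal/mol or less are left uncalled.

The barriers in the gas phase are 16.1 kcal/mol for the tert-butyl member and 14.1 kcal/mol for the 4-(trifluoromethyl)phenyl member: the 4-(trifluoromethyl)phenyl member has the lower barrier, by 2.0 kcal/mol.

The tert-butyl member's barrier stands at 17.4 kcal/mol and the 4-(trifluoromethyl)phenyl member's at 14.8 kcal/mol in a conductor-like polarizable continuum model of acetonitrile, a gap of 2.6 kcal/mol with the 4-(trifluoromethyl)phenyl member as the lower.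

The barriers move by +1.3 kcal/mol for the tert-butyl member and by +0.7 kcal/mol for the 4-(trifluoromethyl)phenyl member between the gas phase and the conductor-like model of acetonitrile; taken as the 4-(trifluoromethyl)phenyl member's barrier less the tert-butyl member's, the gap is -2.0 kcal/mol in the gas phase and -2.6 kcal/mol in the conductor-like model of acetonitrile, a move of 0.6 kcal/mol.

Taking the counted pairs of the class together, 533 pairs of 315 reactions, the sizes of the moves have these medians: 1.2 kcal/mol for a barrier, 0.5 kcal/mol for a gap; for eight of ten gaps the move is 0.9 kcal/mol or less; of the 344 pairs whose gap is called in the gas phase, the order in the conductor-like model of acetonitrile is the same in 308, the reverse in none and too close to call in 36; the count takes in this pair too.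

With a further pair of the class in view, the estimate of the gap in the conductor-like model of acetonitrile is the gap in the gas phase, to within 0.9 kcal/mol in eight cases of ten; a barrier by itself moves by 1.2 kcal/mol in the median, at least twice as far as a gap (0.5 kcal/mol); none of these numbers says how accurate the continuum model is.

For this pair the gap's move is 0.6 kcal/mol: within the 0.9 kcal/mol that covers eight cases of ten; the 4-(trifluoromethyl)phenyl member has the lower barrier in the gas phase and in the conductor-like model of acetonitrile alike: the order holds.

How often such an estimate holds was counted on some computed cases of the class; for further cases it may hold less often.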